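I begin with what the forecaster had in front of it. It had the drawn structures and the list of bonds that change. It had no computed number of any kind. I want to stand in the same place, so I write the reaction down: `C[C:9]#[N+:1][CH2-:7].C[C:8]#[C:4]c1cccc([N+](=O)[O-])c1>>C[C:9]1=[N:1][CH2:7][C:8](C)=[C:4]1c1cccc([N+](=O)[O-])c1`

The step drawn here, read from left to right, is a 1,3-dipolar cycloaddition of a nitrile ylide to an alkyne.

Partner A is `[CH2-:7][N+:1]#[C:9]C`, which bears N1, C7 and C9, and partner B is `C[C:8]#[C:4]c1cccc([N+](=O)[O-])c1`, which bears C4 and C8.

I fix the atoms before anything else. In partner A, C9 carries a methyl group and a triple bond to N1. N1 is then bonded to C7, the methylene end, which bears the formal negative charge. In partner B, a triple bond joins C4 and C8. C8 carries a methyl group. C4 carries the nitrophenyl ring. Two bonds form: C9-C4 and C7-C8. In the product, C9 is double-bonded to N1 and C4 is double-bonded to C8. The product holds a five-membered ring.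

Now the forecaster's line of thought, in order. The forecaster reasoned that C7 would be the nucleophilic end of the ylide. It reasoned that C9 would be the electrophilic end. The forecaster argued that the nitro group should pull electron density along the triple bond and make C8 the more electron-poor alkyne carbon. It expected C7-C8 to be distinctly shorter than C9-C4 at the transition state. The forecaster guessed a definite length for each of these two bonds. It thought the ylide a very reactive dipole with a small frontier-orbital gap toward the alkyne. It expected the bending of the methyl and aryl groups to add some cost. The forecaster guessed a definite barrier, counted from the encounter complex. It concluded that forming two strong carbon-carbon bonds should put the transition state early on the path.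

That is the forecast. I go to the calculation one item at a time, beginning with the geometry.

The saddle point has a single imaginary frequency of 320i cm-1, and the path runs in one stage. C9-C4 makes up 26% of the stretching of the two forming bonds in the imaginary mode, and C7-C8 makes up 74% of the stretching of the two forming bonds in the imaginary mode.

I take the distances one bond at a time. The optimised structure has a C9-C4 distance of 2.50 Å at the transition state. The forecast of 2.60 Å for C9-C4 is 0.10 Å longer than the calculated value and counts as a hit. The second forming bond stands at a C7-C8 distance of 2.44 Å. The forecast of 2.25 Å for C7-C8 is 0.19 Å shorter than the calculated value. C7-C8 at the transition state, 2.44 Å, is shorter than C9-C4, 2.50 Å. For scale I take the closed ring, with a C9-C4 distance of 1.49 Å at the product end of the path and a C7-C8 distance of 1.51 Å.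

How much bonding exists at the saddle point? I need the definitions settled here. The charges are IAO charges and the bond orders are of Wiberg's kind, in the IAO basis, at B3LYP-D3(BJ)/def2-SVP. The forming bonds carry a bond order of 0.17 for C9-C4 at the transition state and a bond order of 0.22 for C7-C8. The same structure has a bond order of 2.51 for C4-C8 and a bond order of 1.42 for C7-N1. C9-C4 has covered 16% of the way to its product bond order, and C7-C8 has covered 22% of the way to its product bond order. The two forming bonds have made 19% of their change in bond order on average. The blind forecast that the transition state would be early holds: the saddle point is early.

Which way does the charge go? Partner A has given up 0.16 e of charge at the transition state, and partner B has taken up 0.16 e of charge at the transition state. Next I check the orbitals. The gap from the HOMO of partner B to the LUMO of partner A at B3LYP-D3(BJ)/def2-SVP, 6.7 eV, is larger than the gap from the HOMO of partner A to the LUMO of partner B at B3LYP-D3(BJ)/def2-SVP, 2.8 eV.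

Now the energies, and I settle their convention. The level is ωB97M-V/def2-TZVP//B3LYP-D3(BJ)/def2-SVP in the gas phase and the energies are given in electronic energy, unless something else is named; a barrier is counted from the complex of the two partners. I start with the cost of bending the two partners. The electronic distortion energy of partner A at B3LYP-D3(BJ)/def2-SVP in the gas phase, 10.7 kcal/mol, is larger than that of partner B, 8.4 kcal/mol. Against that cost stands an electronic interaction energy of -14.1 kcal/mol between the two distorted partners at the transition state at B3LYP-D3(BJ)/def2-SVP in the gas phase. The 10.7 kcal/mol of electronic energy to distort partner A, the 8.4 kcal/mol of electronic energy to distort partner B and the electronic interaction energy of -14.1 kcal/mol between them add up to the barrier of 5.0 kcal/mol in electronic energy above the separated molecules at B3LYP-D3(BJ)/def2-SVP in the gas phase.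

The whole step comes with a reaction energy in electronic energy between the minima at the two ends of the path at ωB97M-V/def2-TZVP//B3LYP-D3(BJ)/def2-SVP in the gas phase that comes to -91.3 kcal/mol.

One height remains, and the calculation puts it at a barrier of 12.0 kcal/mol in electronic energy above the complex of the two partners at ωB97M-V/def2-TZVP//B3LYP-D3(BJ)/def2-SVP in the gas phase. The blind forecast of 9.5 kcal/mol for the barrier in electronic energy above the complex of the two partners at ωB97M-V/def2-TZVP//B3LYP-D3(BJ)/def2-SVP in the gas phase lies 2.5 kcal/mol under the calculated value.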